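`Cl/[CH:8]=[CH:4]/[CH:5]=[CH2:2].c1cc(C[CH:9]=[O:6])ccn1`

Two bonds have to be made, C2-C9 and C8-O6, and the step that makes them is `Cl/[CH:8]=[CH:4]/[CH:5]=[CH2:2].c1cc(C[CH:9]=[O:6])ccn1>>Cl[C@@H:8]1[CH:4]=[CH:5][CH2:2][C@@H:9](Cc2ccncc2)[O:6]1`. Nothing has to be cut outright. On the left, C8 and C2 are the two ends of the diene, with chlorine on C8, and C9 and O6 are the carbon and oxygen of the aldehyde. Reading across to the right, C2-C5 drops to a single bond, C4-C8 drops to a single bond and C9-O6 drops to a single bond, while C5-C4 rises to a double bond. The step drawn here, read from left to right, is a hetero-Diels-Alder reaction of a diene with a heterodienophile.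

The product ring holds six atoms: O6, C8, C4, C5, C2 and C9. C4 and C5 were the middle of the diene and are now the two alkene carbons of that ring. O6 stands between C8 and C9, so C8 carries both the chlorine and the ring oxygen. C9 carries the pyridine ring, one methylene away, and the pyridine ring itself comes through untouched.

The saddle point and the minima on both sides were optimised at B3LYP-D3(BJ)/def2-SVP. At the saddle point the reacting atoms form a ring of six atoms, and the calculation has this transition state as exo. Each other level here is a single point on those structures.

When I read a barrier in a paper, I read it with its level attached. What does going from the geometry's own level to each of the others do to this barrier? How high is the barrier at each level? And what is the reaction energy at each of them?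

Energies are given in electronic energy at B3LYP-D3(BJ)/def2-SVP in the gas phase and a barrier is counted from the separated molecules, unless something else is named. I take the levels one at a time, with the functional changing and then the basis set. In electronic energy in the gas phase, the change from B3LYP-D3(BJ)/def2-SVP to PBE0-D3(BJ)/def2-SVP//B3LYP-D3(BJ)/def2-SVP lowers the barrier, counted from the separated molecules, by 2.0 kcal/mol. The next level brings in another functional on the same basis set. In electronic energy in the gas phase, the change from B3LYP-D3(BJ)/def2-SVP to ωB97X-D/def2-SVP//B3LYP-D3(BJ)/def2-SVP raises the barrier, counted from the separated molecules, by 3.6 kcal/mol. That functional now stays, and the basis set is what changes. In electronic energy in the gas phase, the change from B3LYP-D3(BJ)/def2-SVP to ωB97X-D/def2-TZVP//B3LYP-D3(BJ)/def2-SVP raises the barrier, counted from the separated molecules, by 7.1 kcal/mol.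

With the shifts in hand, I turn to the barriers themselves, in the same order. The step starts out with a barrier of 17.0 kcal/mol in electronic energy above the separated molecules at B3LYP-D3(BJ)/def2-SVP in the gas phase. Next stands a barrier of 15.0 kcal/mol in electronic energy above the separated molecules at PBE0-D3(BJ)/def2-SVP//B3LYP-D3(BJ)/def2-SVP in the gas phase. Then comes a barrier of 20.6 kcal/mol in electronic energy above the separated molecules at ωB97X-D/def2-SVP//B3LYP-D3(BJ)/def2-SVP in the gas phase. The last of the four is a barrier of 24.1 kcal/mol in electronic energy above the separated molecules at ωB97X-D/def2-TZVP//B3LYP-D3(BJ)/def2-SVP in the gas phase.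

Now the reaction energies, in the same order of levels. The step starts out with a -34.1 kcal/mol reaction energy in electronic energy between the separate, relaxed molecules of the two sides at B3LYP-D3(BJ)/def2-SVP in the gas phase. Next stands a -42.0 kcal/mol reaction energy in electronic energy between the separate, relaxed molecules of the two sides at PBE0-D3(BJ)/def2-SVP//B3LYP-D3(BJ)/def2-SVP in the gas phase. Then comes a -39.1 kcal/mol reaction energy in electronic energy between the separate, relaxed molecules of the two sides at ωB97X-D/def2-SVP//B3LYP-D3(BJ)/def2-SVP in the gas phase. The last of the four is a -32.4 kcal/mol reaction energy in electronic energy between the separate, relaxed molecules of the two sides at ωB97X-D/def2-TZVP//B3LYP-D3(BJ)/def2-SVP in the gas phase.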